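Begin with the groups on the reacting atoms in `C[O:4][CH:5](C)/[C:3](C)=[C:2](\C)N>>C[O:4][C:2](C)(N)/[C:3](C)=[CH:5]\C`. On the left, C2 carries an amino group and a methyl group and is double-bonded to C3. C3 carries a methyl group of its own. Next door, C5 carries a methyl group, a hydrogen and the methoxy oxygen O4. On the right, O4 is bonded to C2, which still holds its amino and methyl groups, and C3 is double-bonded to C5. What must happen, then? C2-O4 forms and C5-O4 breaks, while C3-C2 drops to a single bond and C5-C3 rises to a double bond. You can see that the methoxy group moves across a three-carbon unit. The reacting atoms C2, C3, C5 and O4 make up a ring of four atoms at the transition state.

What would a forecaster make of this, seeing only the structures? From these structures one would expect C5-O4 to loosen first. The forecaster reasoned that positive charge on the three-carbon unit would be relayed to C2 and stabilized by the nitrogen lone pair. O4 should then swing over to C2 only once that cationic fragment had developed. The forecaster argued that charge separation would be costly even with the nitrogen's help. It reasoned that a shift of this kind would be no easy concerted process. The forecaster judged that reactant and product would be of similar stability and that the transition state would be central. The forecaster expected one continuous stage despite the uneven timing of the two bonds.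

Now to the calculation. Barriers are counted from the minimum at the reactant end of the path; unless something else is named they are given in electronic energy, in the gas phase, at B3LYP-D3(BJ)/def2-SVP. By bond order is meant the Wiberg bond order in the IAO basis, by charge the IAO charge.

Where does the transition state lie? The transition state lies at 40% of the stretch of the path in which the bonds change. Now its place by the bonds: the blind forecast that the transition state would be central holds: judged by how far the bond changes have come at the transition state, 48% on average (under 40% early, over 60% late), the transition state is central; the per cent of the stretch says where it lies on the way, which is another measure. Look at O4 at that saddle point, with its two carbon partners C2 and C5: 40% into the stretch of the path in which the bonds change, the electronic energy at B3LYP-D3(BJ)/def2-SVP in the gas phase stands at 51.7 kcal/mol above the minimum at the reactant end of the path; C2-O4 is 2.52 Å long (bond order 0.19), C5-O4 is 2.39 Å long (0.24).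

How high is the climb? The calculation gives a barrier in electronic energy above the minimum at the reactant end of the path at ωB97M-V/def2-TZVP//B3LYP-D3(BJ)/def2-SVP in the gas phase that comes to 56.4 kcal/mol. Beside it stands a barrier in electronic energy above the minimum at the reactant end of the path at B3LYP-D3(BJ)/def2-SVP in the gas phase that comes to 51.7 kcal/mol. The blind forecast of 35.0 kcal/mol for the barrier in electronic energy above the minimum at the reactant end of the path at B3LYP-D3(BJ)/def2-SVP in the gas phase was 16.7 kcal/mol too low.

Do the two carbon-oxygen bonds change together or one after the other? The blind forecast that C5-O4 would change before C2-O4 along the path holds: along the path C5-O4 changes before C2-O4. C5-O4 reaches half of its change at 21% of the stretch of the path in which the bonds change, and C2-O4 reaches half of its change at 76% of that stretch. The blind forecast that the path would run in one stage holds: along the path the bonds change in one stage.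

Stay with C2-O4 and C5-O4 and look once more: 99% into the stretch of the path in which the bonds change, the electronic energy at B3LYP-D3(BJ)/def2-SVP in the gas phase stands at 19.9 kcal/mol above the minimum at the reactant end of the path; C2-O4 is 1.54 Å long (bond order 0.81), C5-O4 is 2.78 Å long (0.02). At 99% of that stretch the path is not yet at its end: the energy there lies 18.9 kcal/mol above the minimum at the product end of the path. The step comes out with a reaction energy of 1.0 kcal/mol in electronic energy between the minima at the two ends of the path at B3LYP-D3(BJ)/def2-SVP in the gas phase.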